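Look at the reactant with me, `COc1ccc(/[CH:9]=[CH:5]/[CH2:4][O:6][C:2]#[N:1])cc1`. What sits on the reacting atoms? C9 carries the methoxyphenyl ring and is double-bonded to C5. C5 is joined to the methylene carbon C4, and C4 hangs on the oxygen O6 of a cyanate group, where O6 is bonded to C2 and C2 is triple-bonded to N1. Now the product, `COc1ccc([C@H:9]([CH:5]=[CH2:4])[N:1]=[C:2]=[O:6])cc1`. N1-C9 is a new bond, and O6-C4 breaks. C4-C5 and C2-O6 rise to double bonds, while C5-C9 drops to a single bond and N1-C2 drops from a triple to a double bond. The nitrogen now sits on the carbon next to the aryl ring, and the group it belongs to is an isocyanate. Count the atoms involved: N1, C2, O6, C4, C5, C9. At the transition state the reacting atoms form a ring of six atoms.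

How high is the barrier? And does that question have one answer only? Before any number you need a convention: barriers are counted from the reactant at its lowest located minimum; unless something else is named they are given in electronic energy, in the gas phase, at ωB97M-V/def2-TZVP//B3LYP-D3(BJ)/def2-SVP. In that convention the calculation finds a 16.9 kcal/mol barrier in electronic energy above the reactant at its lowest located minimum at ωB97M-V/def2-TZVP//B3LYP-D3(BJ)/def2-SVP in the gas phase.

Now change the kind of energy, one step at a time. What does zero-point energy do? The result is a 15.6 kcal/mol barrier in electronic energy with zero-point energy above the reactant at its lowest located minimum at ωB97M-V/def2-TZVP//B3LYP-D3(BJ)/def2-SVP in the gas phase. Thermal terms come next, and you get a 15.4 kcal/mol barrier in enthalpy above the reactant at its lowest located minimum at ωB97M-V/def2-TZVP//B3LYP-D3(BJ)/def2-SVP in the gas phase. With entropy included, the same saddle point shows a 16.8 kcal/mol barrier in free energy (harmonic, 1 atm) above the reactant at its lowest located minimum at ωB97M-V/def2-TZVP//B3LYP-D3(BJ)/def2-SVP in the gas phase.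

What is the treatment of low modes after Grimme? Each vibration's entropy is placed between that of a harmonic oscillator and that of a free rotor, closer to the rotor the softer the vibration is, while zero-point energy and enthalpy stay harmonic. Treated this way, the step has a 16.3 kcal/mol barrier in free energy (low modes after Grimme, 1 atm) above the reactant at its lowest located minimum at ωB97M-V/def2-TZVP//B3LYP-D3(BJ)/def2-SVP in the gas phase.

Keep the geometries and change the level of theory. Side by side, on the geometries optimised at B3LYP-D3(BJ)/def2-SVP, the saddle point's and those of the minima on both sides, the barrier in electronic energy above the reactant at its lowest located minimum in the gas phase comes to 11.8 kcal/mol at B3LYP-D3(BJ)/def2-SVP, 10.7 kcal/mol at B3LYP-D3(BJ)/6-31G(d), 19.1 kcal/mol at M06-2X/6-311+G(d,p), 15.7 kcal/mol at PBE0-D3(BJ)/def2-SVP and 16.9 kcal/mol at ωB97M-V/def2-TZVP. Against the geometry's own level you can read the shifts one by one. Set against B3LYP-D3(BJ)/def2-SVP, B3LYP-D3(BJ)/6-31G(d)//B3LYP-D3(BJ)/def2-SVP lowers the barrier, counted from the reactant at its lowest located minimum, by 1.1 kcal/mol, both in electronic energy in the gas phase. Set against B3LYP-D3(BJ)/def2-SVP, PBE0-D3(BJ)/def2-SVP//B3LYP-D3(BJ)/def2-SVP raises the barrier, counted from the reactant at its lowest located minimum, by 3.9 kcal/mol, both in electronic energy in the gas phase. Set against B3LYP-D3(BJ)/def2-SVP, M06-2X/6-311+G(d,p)//B3LYP-D3(BJ)/def2-SVP raises the barrier, counted from the reactant at its lowest located minimum, by 7.3 kcal/mol, both in electronic energy in the gas phase.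

One variation remains, the standard state. With it changed, the computed value is a 16.3 kcal/mol barrier in free energy (low modes after Grimme, 1 M) above the reactant at its lowest located minimum at ωB97M-V/def2-TZVP//B3LYP-D3(BJ)/def2-SVP in the gas phase.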